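Methyl, amino and oxygen-bound amino groups sit on or next to the reacting atoms of `C[CH:1]([CH3:9])[CH:7](N)[O:6]N>>C[CH:1]([O:6]N)[CH:7](N)[CH3:9]`. This step is classed by the bonds that change in it: a carbon-carbon bond forms, a carbon-oxygen bond forms, a carbon-carbon bond breaks and a carbon-oxygen bond breaks; the other members are steps that start from one molecule, taken from two public data sets and computed anew, that share this pattern. In the steps of one class the same bonds change and the same ones share an atom; the members have at most 10 non-hydrogen atoms. The reactant, `C[CH:1]([CH3:9])[CH:7](N)[O:6]N`, is an acyclic molecule of seven non-hydrogen atoms: four carbons, two nitrogens and one oxygen, with no multiple bond. C1 bears one hydrogen, the methyl carbon C9, a second methyl group and its neighbour C7. C7 bears one hydrogen, an amino group and O6, so two heteroatoms share this one carbon. O6 is bonded to the second nitrogen, which is a terminal amino group. C1-C9 breaks and C7-O6 breaks; C7-C9 forms and C1-O6 forms. At the saddle point C1, C7, C9 and O6 form a ring of four atoms. In the product, `[CH3:9][CH:7](N)[CH:1](C)[O:6]N`, C1 now bears O6 with its amino group beside the second methyl group, and C7 now bears C9 beside its amino group. Each of C1 and C7 now holds one heteroatom, and each is bonded to four different groups. Barriers from the minimum at the reactant end of the path, in electronic energy, in the gas phase, on geometries optimised at B3LYP-D3(BJ)/def2-SVP. This step's barrier is 95.6 kcal/mol at M06-2X/def2-TZVP and 94.7 kcal/mol at ωB97M-V/def2-TZVP: it moves by -0.9 kcal/mol. Among the 95 steps of its class computed alike the median move is -1.0 kcal/mol; between -2.8 kcal/mol and -0.1 kcal/mol lie eight of ten: this step lies inside that span. The class's median move, -1.0 kcal/mol, is smaller than the allowance, so it is the allowance that counts; for a next step of this class computed alike, add the class's median to its barrier at M06-2X/def2-TZVP and allow 1.8 kcal/mol either way for the barrier at ωB97M-V/def2-TZVP: it held in eight of ten or more of these steps. Left as it stands, this step's 95.6 kcal/mol at M06-2X/def2-TZVP lies 0.9 kcal/mol from its barrier at ωB97M-V/def2-TZVP; the class's median added gives a sum of 94.6 kcal/mol, 0.1 kcal/mol away: within the allowance. This step is itself among the 95 steps counted.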